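`Fc1ccc([C:9]#[N+:3][O-:8])cc1.C[C:2](F)=[CH2:6]`

Which groups sit where, before any number is asked for? Both reactions join a nitrile oxide, with its chain C9, N3, O8, to the same alkene, `[CH2:6]=[C:2](C)F`. That alkene carries a methyl group and a fluorine on C2, and C6 is a methylene end. In both reactions C9-C2 forms and O8-C6 forms, and a ring of five atoms closes. One thing is changed, and it stands directly on C9, an atom that gains a bond: the 4-fluorophenyl ring in `[O-:8][N+:3]#[C:9]c1ccc(F)cc1`, the trifluoromethyl group in `[O-][N+]#CC(F)(F)F`.

What should such a swap do? The forecaster reasoned that the trifluoromethyl group would pull down the empty orbitals of the dipole. It reasoned that this would make the dipole a better acceptor toward the alkene. The forecaster thought that the aryl ring would stabilise the starting dipole by conjugation, and that bending the dipole would sacrifice part of it. It expected the trifluoromethyl member to have the clearly lower barrier, and it put a figure on the gap.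

Barriers are counted from the separated molecules; unless something else is named they are given in electronic energy, in the gas phase, at ωB97M-V/def2-TZVP//B3LYP-D3(BJ)/def2-SVP. On the direction: the blind forecast that the trifluoromethyl member would have the lower barrier holds: the barrier in electronic energy above the separated molecules at ωB97M-V/def2-TZVP//B3LYP-D3(BJ)/def2-SVP in the gas phase for the 4-fluorophenyl member, 18.8 kcal/mol, is higher than that for the trifluoromethyl member, 17.4 kcal/mol. The blind forecast of 4.0 kcal/mol for the gap by which the trifluoromethyl member would lie below the other, both barriers taken in electronic energy above the separated molecules at ωB97M-V/def2-TZVP//B3LYP-D3(BJ)/def2-SVP in the gas phase, came out 2.6 kcal/mol too large.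

What, then, does the swap on C9 do to the barrier? The barrier in electronic energy above the separated molecules at ωB97M-V/def2-TZVP//B3LYP-D3(BJ)/def2-SVP in the gas phase of the trifluoromethyl member lies 1.4 kcal/mol below that of the 4-fluorophenyl member.

What has to be known next is what stands behind that barrier at each transition state. The varied group stands on C9. The bond to ask about next is C9-C2, and then O8-C6 at the other end of the dipole. How long are these two bonds in the making? The optimised structures show lengths of 2.19 Å for C9-C2 and 2.24 Å for O8-C6 at the transition state of the 4-fluorophenyl member, beside lengths of 2.21 Å for C9-C2 and 2.33 Å for O8-C6 at the transition state of the trifluoromethyl member.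

The bond orders are of Wiberg's kind, in the IAO basis, at B3LYP-D3(BJ)/def2-SVP. How far has each bond come, and where on the path does each transition state sit? The two members are about the same in the C9-C2 distance, the share of its change in bond order that C9-C2 has made and the share of its change in bond order that O8-C6 has made, all at the transition state, and the transition state is early in both members.

Where does each step end? The reaction energy in electronic energy between the separate, relaxed molecules of the two sides at ωB97M-V/def2-TZVP//B3LYP-D3(BJ)/def2-SVP in the gas phase for the 4-fluorophenyl member, -46.3 kcal/mol, is higher than that for the trifluoromethyl member, -52.4 kcal/mol.

One contrast at the transition state remains to be named, at the oxygen end of the dipole: O8-C6 at the transition state of the trifluoromethyl member, 2.33 Å, is longer than that bond at the transition state of the 4-fluorophenyl member, 2.24 Å. Does the O8-C6 distance at the transition state go along with the barrier here?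

In this pair the lower barrier in electronic energy above the separated molecules at ωB97M-V/def2-TZVP//B3LYP-D3(BJ)/def2-SVP in the gas phase goes with the longer O8-C6 distance at the transition state.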